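`CS(=O)(=O)/[CH:7]=[CH:2]/[CH:4]=[CH2:1].O=C[CH:6]=[CH2:3]`

Both reactions keep the same partner, `C=CC=O`, and the same carbon chain on the other side, C1, C4, C2 and C7 in a row, with two double bonds. We draw the methylsulfonyl member on the board: `CS(=O)(=O)/[CH:7]=[CH:2]/[CH:4]=[CH2:1].O=C[CH:6]=[CH2:3]>>CS(=O)(=O)[C@H:7]1[CH:2]=[CH:4][CH2:1][C@H:6](C=O)[CH2:3]1`. Beside it we draw the trifluoromethyl member: `FC(F)(F)/[CH:7]=[CH:2]/[CH:4]=[CH2:1].O=C[CH:6]=[CH2:3]>>O=C[C@@H:6]1[CH2:1][CH:4]=[CH:2][C@@H:7](C(F)(F)F)[CH2:3]1`.

Let us read off what the drawings demand. C1-C6 forms, C7-C3 forms, and a ring of six atoms closes. C4-C2 rises to a double bond. C1-C4 drops to a single bond, C2-C7 drops to a single bond, and C6-C3 drops to a single bond.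

One thing differs between the two boards: the group on C7. It is a trifluoromethyl group in one member and a methylsulfonyl group in the other. C7 is itself a reacting atom, and it gains a bond to C3. C1, at the other end of the chain, carries two hydrogens in both members.

That leaves us with some open questions. What does the swap do to the barrier? How far has the new bond at C7 come in each member? What about the new bond at C1?

We begin with the barrier, and we agree on a convention for the energies: unless something else is named, an energy here is an electronic energy at ωB97M-V/def2-TZVP on geometries from B3LYP-D3(BJ)/def2-SVP in the gas phase, and a barrier is counted from the separated molecules. Now the swap itself: from the trifluoromethyl member to the methylsulfonyl member the barrier in electronic energy above the separated molecules at ωB97M-V/def2-TZVP//B3LYP-D3(BJ)/def2-SVP in the gas phase goes down by 1.1 kcal/mol, from 18.1 kcal/mol to 17.0 kcal/mol.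

Next we look at the transition states, one member at a time, and we need a convention for bond progress too: the bond orders are of Wiberg's kind, in the IAO basis, at B3LYP-D3(BJ)/def2-SVP. Which of the two new bonds has come further in the trifluoromethyl member? C7-C3 is further along than C1-C6 at the transition state of the trifluoromethyl member, and in the optimised structure C7-C3 at the transition state of the trifluoromethyl member, 2.11 Å, is shorter than C1-C6, 2.49 Å. We put the same question to the methylsulfonyl member. At the transition state of the methylsulfonyl member, C1-C6 is less advanced than C7-C3, and the computed distances are these: C1-C6 at the transition state of the methylsulfonyl member, 2.47 Å, is longer than C7-C3, 2.09 Å.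

Now we set the two structures side by side: the two members are about the same in the C1-C6 distance, the C7-C3 distance, the mean share of their change in bond order that the two forming bonds have made and the synchronicity, all at the transition state. Where on the path do these structures stand? The transition state is early in both members.

What about the end of the step, with the new ring closed? For the two products, the reaction energy in electronic energy between the separate, relaxed molecules of the two sides at ωB97M-V/def2-TZVP//B3LYP-D3(BJ)/def2-SVP in the gas phase for the trifluoromethyl member, -47.4 kcal/mol, and that for the methylsulfonyl member, -47.1 kcal/mol, are about the same.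

We return to the barrier once more, and we leave the reader to set this beside the earlier pair: the barrier in electronic energy above the separated molecules at B3LYP-D3(BJ)/def2-SVP in the gas phase for the trifluoromethyl member, 10.5 kcal/mol, is higher than that for the methylsulfonyl member, 8.1 kcal/mol.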